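The azide `COC[N:2]=[N+:5]=[N-:9]` carries a methoxymethyl group on N2, at one end of the nitrogen chain N2, N5, N9, while N9 at the other end bears no substituent. The alkene `CC[C:1](C)=[CH2:6]` has its double bond between C1, which bears a methyl and an ethyl group, and C6, a methylene end. The product of the two is `CC[C@:1]1(C)[N:2](COC)[N:5]=[N:9][CH2:6]1`. As drawn, from left to right, this step is a 1,3-dipolar cycloaddition of an azide to an alkene. The two molecules of the left side are one molecule on the right, and that molecule contains a five-membered ring of three nitrogens and two carbons. Every atom of both reactants stands in the product. Two bonds form: N2-C1 joins the substituted azide end to the disubstituted alkene carbon, and N9-C6 joins the unsubstituted azide end to the methylene end. C1-C6 drops to a single bond. N2-N5 also drops to a single bond. In the azide, N5 carries a formal positive charge and N9 a formal negative charge; the product is drawn with no formal charges, and its only nitrogen-nitrogen double bond lies between N5 and N9. C1 carries no hydrogen, and in the product it is a stereocentre, drawn in one configuration.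

A single level serves throughout, B3LYP-D3(BJ)/def2-SVP in the gas phase, for geometries and harmonic frequencies too; both reaction energies are differences between the separate, relaxed molecules of the two sides, product side less reactant side; throughout this class two molecules become one; 298.15 K, every species an ideal gas at 1 atm. This step's reaction energy is -30.4 kcal/mol in electronic energy and -12.6 kcal/mol in free energy: a correction of +17.8 kcal/mol. By itself the entropy term is +14.9 kcal/mol: of two molecules' translation and rotation only one molecule's is left in the product; zero-point energy and thermal enthalpy make up the other +2.9 kcal/mol of the correction. Class aside, over 22,021 computed steps in which two molecules become one, none larger than 28 non-hydrogen atoms, the correction has a median of +18.1 kcal/mol, and four in five lie between +16.1 kcal/mol and +19.7 kcal/mol; without a class to go by, the estimate is the electronic reaction energy plus 18.1 kcal/mol, give or take 2.0 kcal/mol. That count is mostly of cycloadditions, though, and a whole class of any kind can lie outside its margin, often at about 15 kcal/mol. +17.5 kcal/mol is the median correction of 636 counted steps of this one class; four in five of them lie from +16.6 kcal/mol to +18.5 kcal/mol; this step's own correction lies inside that range. The class's rule gives a further step's reaction energy in free energy as its electronic reaction energy plus 17.5 kcal/mol, give or take 1.0 kcal/mol, as far as that range reaches from the median; it is the correction's spread that the margin measures: how accurate the reaction energy is at this level is another matter. For this step the coarser estimate is -12.3 kcal/mol, the computed value -12.6 kcal/mol: 0.3 kcal/mol away, inside the coarser rule's margin of 2.0 kcal/mol. The class's rule yields -30.4 kcal/mol plus 17.5 kcal/mol, that is -12.9 kcal/mol, and leaves 0.3 kcal/mol to the computed -12.6 kcal/mol: inside the class's margin of 1.0 kcal/mol; the two estimates are equally close.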